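Where on its path does the saddle point of the step `C[N:1]=[N+:8]=[N-:7].Fc1cc(F)cc([C:2]#[CH:9])c1>>C[n:1]1[n:8][n:7][cH:9][c:2]1-c1cc(F)cc(F)c1` stand, measured by the progress of its forming bonds, and where does that place it among steps of its class? Two bonds have to be made, N1-C2 and N7-C9, and the drawing has none that breaks outright. Each new bond joins a nitrogen of one molecule to a carbon of the other. The two partners are methyl azide, `C[N:1]=[N+:8]=[N-:7]`, and an aryl alkyne, `[CH:9]#[C:2]c1cc(F)cc(F)c1`. In the azide, the chain of three nitrogens runs N1, N8, N7: N1 carries the methyl group, N8 in the middle carries a formal plus charge, and N7 at the open end carries a formal minus charge and no further group. In the alkyne, C2 is the inner carbon of the triple bond and is joined to a benzene ring, while C9 is the outer carbon and carries one hydrogen. The benzene ring bears two fluorine atoms, each meta to the ring carbon joined to C2 and meta to the other fluorine. The step drawn here, read from left to right, is a 1,3-dipolar cycloaddition of an azide to an alkyne.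

The step joins the two ends of the azide chain to the two carbons of the alkyne. N1 goes to C2, the carbon with the benzene ring, and N7 goes to C9, the carbon with the hydrogen. In the product, `C[n:1]1[n:8][n:7][cH:9][c:2]1-c1cc(F)cc(F)c1`, the methyl group on N1 and the difluorophenyl ring on C2 stand on neighbouring atoms. That product is a triazole, a five-membered ring of three nitrogens and two carbons. Around this ring the atoms run N1, N8, N7, C9, C2, and back to N1. Of these five, N1 bears the methyl group, C2 the difluorophenyl ring and C9 its hydrogen, while N8 and N7 bear no group. C2-C9 is drawn as a triple bond in the alkyne and as a ring bond in the product. N8-N7 is drawn as a double bond in the azide and as a ring bond in the product. The drawn product carries no formal charges.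

At B3LYP-D3(BJ)/def2-SVP in the gas phase: electronic energies, counted from the complex of the two partners; a bond's progress is the share made of its change in Wiberg bond order between the path's two ends. 19.1 kcal/mol is the barrier, -68.1 kcal/mol the reaction energy. The saddle point in numbers: N1-C2 2.24 Å (bond order 0.25) and N7-C9 2.12 Å (bond order 0.33). 22%: so far, on the mean, the two forming bonds have come at the saddle point; over 204 steps of the class, computed alike, the median is 22%, and the middle eight tenths run from 21% to 24%: this step lies at that median. Cut in two at their median reaction energy, -66.6 kcal/mol, these steps stand so: the more downhill half has its saddle points at a median of 21%, the other half at 22%: within a point of each other: in this class the two halves do not part; this step is of the more downhill half. Three classes computed alike, in the order of their median reaction energies, each with that median and with the median of how far the bonds have come at its saddle points: this step's own class, 204 steps: -66.6 kcal/mol, 22%; 407 steps of the kind a 1,3-dipolar cycloaddition of a nitrone to an alkene: -20.2 kcal/mol, 39%; 381 steps of the kind a [1,7]-sigmatropic hydrogen shift: -0.7 kcal/mol, 50%. Eight of ten or more of the steps of this step's class keep within 2 points of its median; allow for as much on a next step of the class.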